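Notes to self on a pair that differs in one group. Read the structures as drawn before anything else. The methyl member is `CC(C)([C:6](C)=[O:5])[CH:2](N)[OH:8]` and it gives `CC(C)([CH:6](C)[OH:5])[C:2](N)=[O:8]`; the hydrogen member is `CC(C)([CH:6]=[O:5])[CH:2](N)[OH:8]` and it gives `CC(C)([CH2:6][OH:5])[C:2](N)=[O:8]`. C2 carries an amino group, the hydrogen H2 and the hydroxyl oxygen O8, which bears H8. C6 is a carbonyl carbon, double-bonded to O5. A quaternary carbon with two methyl groups links C2 and C6. Four bonds to hydrogen change: C6-H2 forms, O5-H8 forms, C2-H2 breaks, O8-H8 breaks. The reacting atoms form a ring of six at the transition state. The varied group sits directly on C6, an atom that gains a bond.

From the structures alone, the forecaster reasoned that a hydrogen on C6 would leave the carbonyl carbon hungrier for the incoming hydrogen. It reasoned that a methyl group there would feed electron density into the carbonyl and would take up room in a compact transition state. The forecaster also thought that the methyl group would stabilise the reactant carbonyl against the alcohol it becomes. The C2 side was expected to offset nothing, being common to both members.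

Now the energies, and a note on conventions: what follows is electronic energy at B3LYP-D3/TZVP in the gas phase wherever nothing else is named, with each barrier counted from the reactant as the data set optimised it on its own. The energies are the RGD1 data set's own, at B3LYP-D3/TZVP; the set assigned each saddle point to its reaction with a trained classifier and reports no path followed from any of them at a DFT level; bond orders and charges are ours, at B3LYP-D3(BJ)/def2-SVP on the data set's geometries. The calculation gives the effect of the change directly: the barrier in electronic energy at B3LYP-D3/TZVP in the gas phase (above the reactant as the data set optimised it on its own) of the methyl member lies 1.7 kcal/mol above that of the hydrogen member. On which member: the blind forecast that the hydrogen member would have the lower barrier holds: the barrier in electronic energy at B3LYP-D3/TZVP in the gas phase (above the reactant as the data set optimised it on its own) for the hydrogen member, 46.7 kcal/mol, is lower than that for the methyl member, 48.4 kcal/mol. On the size of the gap: the blind forecast of 4.0 kcal/mol for the gap by which the hydrogen member would lie below the other, both barriers taken in electronic energy at B3LYP-D3/TZVP in the gas phase (above the reactant as the data set optimised it on its own), came out 2.3 kcal/mol too large.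

Next, each saddle point, bond by bond. For what follows, the bond orders are of Wiberg's kind, in the IAO basis, at B3LYP-D3(BJ)/def2-SVP on the data set's geometries. The group stands on C6. The bond to ask about at that atom is C6-H2: the calculation gives a C6-H2 distance of 1.50 Å at the transition state of the methyl member and a C6-H2 distance of 1.47 Å at the transition state of the hydrogen member. Several quantities go in one line: the two members are about the same in the C2-H2 distance, the O8-H8 distance, the share of its change in bond order that C6-H2 has made and the share of its change in bond order that C2-H2 has made, all at the transition state.

The neighbour of C6 is O5, and here the two pictures can be set side by side: O5-H8 at the transition state of the methyl member, 1.55 Å, is shorter than that bond at the transition state of the hydrogen member, 1.66 Å. In bond order for the methyl member, O5-H8 has made 19% of its change in bond order at the transition state of the methyl member, and O8-H8 has made 20% of its change in bond order. For the hydrogen member, O5-H8 has made 14% of its change in bond order at the transition state of the hydrogen member, and O8-H8 has made 15% of its change in bond order.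

Within each member, compare the hydrogen on carbon with the hydrogen on oxygen. In the calculation, at the transition state of the methyl member, O5-H8 is less advanced than C6-H2, and at the transition state of the methyl member, C2-H2 is further along than O8-H8. Likewise C6-H2 is further along than O5-H8 at the transition state of the hydrogen member, and C2-H2 is further along than O8-H8 at the transition state of the hydrogen member. On position, the transition state is early in both members. For the two sides of the step, the reaction energy in electronic energy at B3LYP-D3/TZVP in the gas phase (between the molecules of the two sides, each as the data set optimised it on its own) for the methyl member, -13.7 kcal/mol, is higher than that for the hydrogen member, -17.8 kcal/mol.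

And the O5-H8 distance at the transition state against the barrier?

In this pair the lower barrier in electronic energy at B3LYP-D3/TZVP in the gas phase goes with the longer O5-H8 distance at the transition state.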